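A: The forecaster had the structures, the list of bonds that change, the level and the medium. It had no number from the calculation.

B: Show me the step.

A: As drawn, it runs `O=[c:6]1[o:1][n:5][c:7](-[c:4]2ccc(-c3ccoc3)nc2)[o:8]1>>O=[C:6]=[O:1].c1cc(-c2cc[c:4]([N:5]=[C:7]=[O:8])cn2)co1`.

B: What kind of step is that?

A: The step drawn here, read from left to right, is a loss of carbon dioxide from a dioxazolone to an isocyanate (the Lossen type).

B: Walk me through the ring.

A: The five-membered ring runs C6, O1, N5, C7, O8 and closes back on C6, which carries the carbonyl oxygen. C7 bears the pyridine ring through C4, and that pyridine ring carries a furan ring.

B: Which bonds change?

A: C4-N5 forms, while C4-C7, N5-O1 and C6-O8 break. C6 leaves with O1 and its carbonyl oxygen as carbon dioxide, and the isocyanate keeps N5, C7 and O8 on C4.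

B: What did the forecaster make of the barrier?

A: The forecaster reasoned that the ring would have to break the nitrogen-oxygen bond and build up nitrene character before migration could help. It expected only modest acceleration from the migrating group, since the pyridine nitrogen should withdraw electron density and the furan should donate weakly. It guessed one figure for the barrier.

B: And the two lengths it committed to?

A: The forecaster expected C6-O8 to be stretched but unbroken at the saddle point, since the carbon dioxide would still be departing. It expected C4-N5 to be long, with the aryl group bridging C7 and N5.

B: The overall look of the transition state?

A: The forecaster reasoned that bond breaking would be advanced while bond formation would be only beginning, so it judged the transition state central.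

B: Then to the calculation. What about the energy?

A: Unless something else is named, an energy here is an electronic energy at ωB97M-V/def2-TZVP on geometries from B3LYP-D3(BJ)/def2-SVP in the gas phase, and a barrier is counted from the minimum at the reactant end of the path. Over the whole step the calculation has a -40.7 kcal/mol reaction energy in electronic energy between the minima at the two ends of the path at ωB97M-V/def2-TZVP//B3LYP-D3(BJ)/def2-SVP in the gas phase.

B: How high is the barrier?

A: Keeping the structures of the saddle point and of the minima on both sides as B3LYP-D3(BJ)/def2-SVP gave them, the barrier in electronic energy above the minimum at the reactant end of the path in the gas phase is 41.5 kcal/mol at B3LYP-D3(BJ)/def2-SVP, 46.6 kcal/mol at M06-2X/6-311+G(d,p), 48.9 kcal/mol at PBE0-D3(BJ)/def2-SVP, 48.8 kcal/mol at ωB97X-D/def2-SVP and 44.5 kcal/mol at ωB97M-V/def2-TZVP. The blind forecast of 33.0 kcal/mol for the barrier in electronic energy above the minimum at the reactant end of the path at ωB97M-V/def2-TZVP//B3LYP-D3(BJ)/def2-SVP in the gas phase lies 11.5 kcal/mol under the calculated value.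

B: Now the new bond at the saddle point.

A: The optimised structure has a C4-N5 distance of 2.14 Å at the transition state, and the path ends with a C4-N5 distance of 1.39 Å at the product end of the path. The blind forecast of 2.10 Å for C4-N5 at the transition state is 0.04 Å shorter than the calculated value and counts as a hit.

B: And on the carbon dioxide side?

A: The optimised structures give a C6-O8 distance of 1.38 Å at the reactant end of the path and a C6-O8 distance of 2.09 Å at the transition state. The forecast of 1.75 Å for C6-O8 is 0.34 Å shorter than the calculated value.

B: What of the other two bonds?

A: For the ring bond to nitrogen, the structures give an N5-O1 distance of 1.41 Å at the reactant end of the path and an N5-O1 distance of 1.94 Å at the transition state. For the migrating aryl carbon, they give a C4-C7 distance of 1.45 Å at the reactant end of the path and a C4-C7 distance of 1.52 Å at the transition state.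

B: Lengths alone are hard to compare. How far has each bond come?

A: The charges are IAO charges and the bond orders are of Wiberg's kind, in the IAO basis, at B3LYP-D3(BJ)/def2-SVP. On the side of the migration, C4-N5 has made 16% of its change in bond order at the transition state, and C4-C7 has made 20% of its change in bond order. Within the ring, N5-O1 has made 65% of its change in bond order, and C6-O8 has made 78% of its change in bond order.

B: Do the ring oxygens show anything in their charges?

A: The calculation pairs O8 with a charge of -0.30 e at the reactant end of the path with O8 with a charge of -0.46 e at the transition state. At the other ring oxygen it pairs O1 with a charge of -0.21 e at the reactant end of the path with O1 with a charge of -0.31 e at the transition state.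

B: And the path as a whole?

A: The path runs in one stage. The four forming and breaking bonds have made 45% of their change in bond order on average at the transition state, and the saddle point has a synchronicity of 0.60 at the transition state. The blind forecast that the transition state would be central holds: the transition state is central.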